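`CC(C)C/[CH:8]=[CH:3]/[CH2:9][SiH:2](C)C>>CC(C)C[C@H:8]([CH:3]=[CH2:9])[SiH:2](C)C`

`C[SiH:2](C)[CH2:9]/[CH:3]=[CH:8]/c1ccccn1>>C[SiH:2](C)[C@@H:8](c1ccccn1)[CH:3]=[CH2:9]`

Each of the two reactions drawn here, read from left to right, is a 1,3-silyl shift of an allylsilane.

Both the isobutyl member and the 2-pyridyl member start from the same working end: a silicon atom, Si2, carrying two methyl groups and one hydrogen, bonded to the methylene carbon C9, with C9 joined to C3 and a double bond between C3 and C8. Silicon travels across this three-carbon chain from one end to the other, and its methyl groups and hydrogen go with it. Si2-C8 forms and Si2-C9 breaks. C9-C3 rises to a double bond, and C3-C8 drops to a single bond. The one group changed is the one on C8, the carbon that gains the bond to silicon. In the isobutyl member that group is a branched, saturated four-carbon chain, tied to C8 through its methylene carbon. In the 2-pyridyl member it is a six-membered ring holding one nitrogen, tied to C8 through the ring carbon next to that nitrogen. In each product, C8 holds Si2, one hydrogen, the changed group and a vinyl group made of C3 and C9, and the drawing gives C8 a defined configuration.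

Both levels are asked on one set of geometries, optimised at B3LYP-D3(BJ)/def2-SVP; two barriers that lie 1.0 kcal/mol or less apart count as too close to call; the kind of energy and the medium stay the same throughout: electronic energy, in the gas phase; a barrier means, for both members, the height above the reactant at its lowest located minimum. At M06-2X/def2-TZVP, the isobutyl member has a barrier of 47.7 kcal/mol and the 2-pyridyl member one of 43.5 kcal/mol, a gap of 4.2 kcal/mol with the 2-pyridyl member as the lower. The isobutyl member's barrier stands at 48.9 kcal/mol and the 2-pyridyl member's at 45.2 kcal/mol at ωB97M-V/def2-TZVP; the gap is 3.7 kcal/mol, and the lower barrier is the 2-pyridyl member's. Set against M06-2X/def2-TZVP, ωB97M-V/def2-TZVP moves the isobutyl member's barrier by +1.2 kcal/mol and the 2-pyridyl member's by +1.7 kcal/mol; the 2-pyridyl member's barrier less the isobutyl member's makes a gap of -4.2 kcal/mol before the change and of -3.7 kcal/mol after, a move of 0.5 kcal/mol. Taking the counted pairs of the class together, 245 pairs of 186 reactions, the sizes of the moves have these medians: 1.4 kcal/mol for a barrier, 0.2 kcal/mol for a gap; for eight of ten gaps the move is 0.6 kcal/mol or less; of the 153 pairs whose gap is called at M06-2X/def2-TZVP, the order is kept at ωB97M-V/def2-TZVP by 140, turned round by none and too close to call for 13; this pair is among those counted. Turning to a further pair of the class, the gap at M06-2X/def2-TZVP stands for the gap at ωB97M-V/def2-TZVP, give or take 0.6 kcal/mol in eight cases of ten; a single barrier is another matter: its median move, 1.4 kcal/mol, is at least twice the gap's, 0.2 kcal/mol; how true either level is lies outside these numbers. With 0.5 kcal/mol, the move of this pair's gap lies within the 0.6 kcal/mol that eight of ten keep; the order of the two holds, with the 2-pyridyl member the lower at M06-2X/def2-TZVP as at ωB97M-V/def2-TZVP.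

How often such an estimate holds was counted on some computed cases of the class; for further cases it may hold less often.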